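The forecaster could see the drawn structures and the bonds that change, and it could see no calculated number. The reaction as drawn is `c1cccc(c1)-c1c(/C=C/C(=O)c2c(cccc2)[O-])[n+]([O-:7])on1.[Br:3][CH2:9]c1ccc(F)cc1>>c1cccc(c1)-c1c([n+]([O:7][CH2:9]c2ccc(cc2)F)on1)/C=C/C(c1ccccc1[O-])=O.[Br-:3]`. The step is a substitution of halide by an anion.

What do the structures show? In the substrate, O7 sits on a ring nitrogen with a formal positive charge and bears a formal negative charge itself. A second formal negative charge stands on the oxygen of the benzene ring next to the ketone. In the fluorobenzyl bromide, C9 carries Br3. O7-C9 forms and C9-Br3 breaks.

How hard should this step be? The forecaster judged O7 to be a weak nucleophile because the ring would draw its electron density away. It reasoned that the charge of the anion would lie mainly on the remote oxygen and the ketone nearby. The forecaster thought the enone would relay that charge only to a limited extent. It expected the step to pay for creating a positively charged alkoxy ring. The forecaster argued that only benzylic hydrogens and nearby polarised groups would stabilise the departing bromide. It reasoned that contacts between the two partners would be partly given up at the attack geometry and that this would raise the barrier. It judged that the benzylic position would lower the barrier a little and that the para fluorine would have little effect. The forecaster concluded that the barrier would exceed that of a true oxyanion attacking a benzylic bromide.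

What should the bonds look like at the transition state? The forecaster inferred that charges would separate and that the transition state would be late. It expected the carbon-bromine bond to be well stretched. It expected O7-C9 to stay clearly longer than a finished bond.

How high does the barrier lie? The source of both geometries and energies is the neural network potential OrbMol v2. The measure is gas-phase electronic energy, from the partners' complex, where nothing else is named. The step faces a barrier that comes to 34.5 kcal/mol. The blind guess of 28.0 kcal/mol for the barrier lies 6.5 kcal/mol under the calculated value. The path began from one starting conformer.

What shape does the attacked carbon have? The angle across it comes out as O7-C9-Br3 at 161° at the saddle.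

How much bonding do the two changing bonds carry? GFN2-xTB supplied the Wiberg bond orders and the charges. The optimised structure has an O7-C9 bond order of 0.52 at the saddle beside a C9-Br3 bond order of 0.23.

Where does the charge go between the two molecules? The substrate has given up charge at the saddle point, and the fluorobenzyl bromide has taken up charge at the transition state.

How long are the two bonds? For the bond to bromine, the computation shows C9-Br3 at 1.98 Å at the start of the path, and next to it stands C9-Br3 measuring 2.78 Å in the transition structure. The forecast of 2.50 Å for C9-Br3 is 0.28 Å shorter than the calculated value. The bond to oxygen appears with an O7-C9 length of 1.50 Å in the path's last minimum and with an O7-C9 distance of 1.80 Å at the transition state. The forecast of 1.95 Å for O7-C9 is 0.15 Å longer than the calculated value. The potential aims to copy ωB97M-V with def2-TZVPD.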